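Question: which bonds change in the ring closure `Clc1c[n:9][c:7]([N:4]=[N+:6]=[N-:1])s1>>Clc1c[n:9]2[n:1][n:6][n:4][c:7]2s1`, and how high is the barrier of this step?

One bond has to be made, N9-N1, and no bond has to be broken as the structures are drawn. Three further bonds change their order in the Kekulé form: C7-N4, C7-N9 and N4-N6; N6-N1 stays double in that form and changes only in its computed order. To see where these lie, read the reactant `Clc1c[n:9][c:7]([N:4]=[N+:6]=[N-:1])s1` atom by atom. Its ring is a thiazole, five-membered, with one sulfur, one nitrogen and three carbons. C7 is the ring carbon bonded to both the sulfur and the ring nitrogen N9. The chlorine stands on the ring carbon at the other side of the sulfur, and the remaining ring carbon, which carries hydrogen, links the chlorine-bearing carbon to N9. C7 carries an azide chain of three nitrogens: N4 is bonded to C7, N6 is the central atom with a formal positive charge, and N1 is the free end with a formal negative charge. N9 and N1 are separated by C7, N4 and N6, so a bond between them closes a five-membered ring. The product `Clc1c[n:9]2[n:1][n:6][n:4][c:7]2s1` has that ring: C7, N4, N6, N1 and N9, four nitrogens and one carbon, a tetrazole fused to the thiazole along C7-N9. N9 has two ring neighbours in the reactant and three in the product, where it is bonded to N1 as well. C7-N9 drops to a single bond, and C7-N4 gains double-bond character. The formal charges of the azide are gone in the product as drawn. No atom enters or leaves, so the product is an isomer of the reactant, and the sulfur, the chlorine and the carbon-hydrogen unit keep the connections they had. What remains to ask is how high the saddle point between these two structures lies.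

Energies are electronic, at B3LYP-D3(BJ)/def2-SVP; the barrier is counted from the minimum at the reactant end of the path; each number in a solvent rests on single points at the gas-phase geometries and is set against the gas phase; 0.5 kcal/mol or less counts as about the same. For this ring closure the calculation finds a barrier of 24.2 kcal/mol in the gas phase. The conductor-like model lowers the barrier by 0.9 kcal/mol in acetonitrile and lowers it by 0.4 kcal/mol in toluene: the second counts as about the same as in the gas phase. SMD lowers the barrier by 1.4 kcal/mol in acetonitrile and lowers it by 1.0 kcal/mol in toluene. For toluene SMD leaves the barrier 0.6 kcal/mol below the conductor-like model's, the larger of the two gaps between the models. The charges are IAO charges. The labelled atoms are the ring nitrogen N9, the ring carbon C7 and the azide nitrogens N4, N6 and N1: N9-N1 forms, C7-N4 gains double-bond character, C7-N9 and N4-N6 drop to single bonds, and the computed order of N6-N1 changes as well. Signs aside, the labelled atoms bear 0.37 e less charge at the transition state than at the reactant end of the path. Of every 100 steps computed alike whose labelled atoms bear over 0.10 e less charge, signs aside, at the transition state, acetonitrile in the conductor-like model lowers the barrier in 31, leaves it about the same in 36 and raises it in 33: this step is one of the 31 with the lower barrier; in SMD acetonitrile lowers this step's barrier.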